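`C[Si](C)(C)[N:8]=[N+:7]=[N-:2].CC[C:6]#[CH:1]>>CC[c:6]1[n:8]([Si](C)(C)C)[n:7][n:2][cH:1]1`

`C[Si](C)(C)[N:8]=[N+:7]=[N-:2].Br[C:6]#[CH:1]>>C[Si](C)(C)[n:8]1[n:7][n:2][cH:1][c:6]1Br`

The pair shown is made of two reactions of a single class: from left to right as drawn, a 1,3-dipolar cycloaddition of an azide to an alkyne each time.

The ethyl member and the bromo member start from the same azide, a chain of N8, N7 and N2 with a trimethylsilyl group on N8, and in both it meets an alkyne whose triple bond joins C6 to C1, with a hydrogen on C1. The right-hand side of each reaction is a single molecule built on a ring of five atoms: N8, N7, N2, C1 and C6. Two bonds form, the same in both members: N8-C6 and N2-C1. The triple bond between C6 and C1 is gone, and C6-C1 stands as a ring bond on the right-hand side. The positive and the negative formal charge of the azide chain are gone as well, and N8-N7 and N7-N2 are ring bonds on the right-hand side. The one group that changes is the group on C6: an ethyl group in the ethyl member, a bromine atom in the bromo member. On the left-hand side this group stands on an alkyne carbon, on the right-hand side on the ring carbon bonded to N8; on each side it stands directly on C6, an atom whose bonds change.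

The same structures, optimised at B3LYP-D3(BJ)/def2-SVP, are used for both kinds of energy, and the harmonic frequencies come from that level; one definition serves both members: right-hand side less left-hand side, taken between the separate, relaxed molecules of the two sides; the four reaction energies are computed at B3LYP-D3(BJ)/def2-SVP for the gas phase; lower means further towards the negative; at 1.0 kcal/mol or less apart, two reaction energies are too close to call; the zero-point-corrected energy of a molecule is its electronic energy together with what its harmonic vibrations hold at absolute zero.

The ethyl member's reaction energy in electronic energy amounts to -66.0 kcal/mol, the bromo member's to -71.0 kcal/mol; the bromo member's reaction energy is the lower of the two, by 5.0 kcal/mol.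

For the reaction energy in the zero-point-corrected energy the calculation returns -61.3 kcal/mol for the ethyl member and -66.7 kcal/mol for the bromo member: the bromo member is lower in reaction energy by 5.4 kcal/mol.

The bromo member's reaction energy less the ethyl member's equals the energy of an exchange on paper, in which the bromo member's reaction runs forwards and the ethyl member's backwards.

The step from electronic energy to the zero-point-corrected energy changes the reaction energy of the ethyl member by +4.7 kcal/mol and that of the bromo member by +4.3 kcal/mol: the difference goes from -5.0 kcal/mol to -5.4 kcal/mol, a change of 0.4 kcal/mol.

For this class the count runs over 420 pairs, which draw on 327 reactions: a pair's difference changes by a median of 0.1 kcal/mol, against 5.0 kcal/mol for a reaction energy alone, both as sizes; in eight pairs out of ten the change is 0.3 kcal/mol or less; for the 264 pairs that can be ranked in electronic energy, the ranking in the zero-point-corrected energy is the same in 255, reversed in none and too close to call in 9; this pair is part of that count.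

If the pair is a new one of this class, estimate the difference in the zero-point-corrected energy by the one in electronic energy; eight times out of ten the two lie within 0.3 kcal/mol; the ranking is kept in 255 of 264 ranked pairs; single reaction energies are shifted at least twice as much, 5.0 kcal/mol against 0.1 kcal/mol in the median; what is measured is the change of the kind of energy, not the error of the harmonic treatment.

Held against that rule, this pair's difference changes by 0.4 kcal/mol, outside the rule's 0.3 kcal/mol; and the bromo member keeps the lower reaction energy from electronic energy to the zero-point-corrected energy.

How often such an estimate holds was counted on some computed cases of the class; for further cases it may hold less often.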